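Let us put the step on the board: `n1[c:5]([O-:7])n2c(c(n1)-c1ccccc1)nc(Br)c2.C[CH2:3][Br:1]>>c12c(-c3ccccc3)nn[c:5]([O:7][CH2:3]C)n2cc(Br)n1.[Br-:1]`.

At first sight the forecaster pictured O7 attacking C3 in a single step, with bromide leaving along the same axis. The forecaster judged O7 a weak nucleophile because its charge should be spread over the fused rings. It pictured the anion as a strongly deactivated phenoxide or an amide-type anion. It reasoned that the conjugate acid should be quite acidic, so the step should be only roughly thermoneutral. The forecaster argued that this should remove much of the driving force. It expected the methyl group on C3 to add to the barrier. From these arguments the forecaster guessed a barrier. For the geometry it pictured a fairly central transition state. It expected the weak nucleophile to push that structure slightly late. From that picture it guessed a length for O7-C3 and one for C3-Br1.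

Now we read the board ourselves. In the reactants O7 is bonded to C5 of the ring system and C3 is bonded to Br1. In the product O7 is bonded to both C3 and C5, and bromide stands alone. The ring bromine and the phenyl group appear unchanged in the product.

The change drawn is a substitution of halide by an aryloxide.

The neural network potential OrbMol v2 supplied both energies and geometries.

On this board, barriers start from the partners' complex, in gas-phase free energy (298 K, 1 atm, low modes after Grimme), save where noted.

How high is the climb? We write down a 23.1 kcal/mol barrier. The blind guess of 20.0 kcal/mol for the barrier ended up 3.1 kcal/mol too low. The path started from a single starting conformer.

Next come bonds and charges, where charges and Wiberg bond orders are those of GFN2-xTB. At the saddle point we read a bond order of 0.32 for O7-C3 in the transition state and a bond order of 0.50 for C3-Br1. The ring side of the oxygen shows a bond order of 1.41 for O7-C5.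

The ring anion is the substrate in what comes next. The substrate has given up charge at the transition state, and the bromoethane has taken up charge at the transition state.

What about the distances? For the bond that forms, the optimised saddle point shows O7-C3 of length 1.98 Å in the transition structure. The forecast of 2.00 Å for O7-C3 came out 0.02 Å too long. The product side has an O7-C3 separation of 1.48 Å at the product end of the path.

Now the bond that breaks. The reactant side has C3-Br1 measuring 1.98 Å at the path's start. The saddle point has C3-Br1 at 2.55 Å at the saddle point. The guess of 2.42 Å for C3-Br1 ended up 0.13 Å too short. The potential mimics ωB97M-V in def2-TZVPD.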